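Which bonds have to be made and broken in `CC[C:3](C)=[N+:7]=[N-:9].NC(=O)[CH:1]=[CH2:2]>>CC[C@@:3]1(C)[N:7]=[N:9][C@@H:1](C(N)=O)[CH2:2]1`? Two bonds form, C3-C2 and N9-C1. Does any bond break outright? None does: C3-N7 drops to a single bond, and so does C2-C1. And N7-N9? You will find it drawn as a double bond on both sides of the arrow.

Now read the partners one at a time. In `CC[C:3](C)=[N+:7]=[N-:9]` the carbon C3 carries a methyl and an ethyl group and is double-bonded to N7; N7 has a formal plus charge, and the terminal atom N9 has a formal minus charge. In `[CH2:2]=[CH:1]C(N)=O` the alkene joins C1, which carries the amide group, to the terminal methylene carbon C2.

So what do you get when the ends of the chain C3, N7, N9 meet the two alkene carbons? Walk round the ring in `CC[C@:3]1(C)[CH2:2][C@H:1](C(N)=O)[N:9]=[N:7]1`: C3, N7, N9, C1, C2 and back to C3, five ring atoms in all. Which way round do the partners join? C1, with its amide group, is bonded to N9, and C3, with its two alkyl groups, is bonded to the methylene carbon C2. N7 and N9 stay doubly bonded to each other in the product, and neither carries a formal charge. C3 and C1 are both stereocentres as drawn there.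

How many steps does this take? One: both new bonds form in the same step. At the saddle point the reacting atoms form a ring of five atoms, and the amide carbonyl group is s-cis to the reacting C2-C1 double bond. How high is the pass?

No structure was relaxed in a solvent: each number there rests on single points at the gas-phase geometries and is set against the gas phase; energies are electronic, at B3LYP-D3(BJ)/def2-SVP, the barrier counted from the complex of the two partners; 0.5 kcal/mol or less counts as about the same. The calculation gives this step a barrier of 8.2 kcal/mol in the gas phase. N9 is the one nitrogen atom that gains a new bond. With the conductor-like model, acetonitrile lowers the barrier by 0.5 kcal/mol; toluene lowers it by 0.2 kcal/mol: both count as about the same as in the gas phase. C2 carries two hydrogens on both sides of the arrow. With SMD, acetonitrile lowers the barrier by 0.3 kcal/mol; toluene raises it by 0.1 kcal/mol: both count as about the same as in the gas phase. The conductor-like model and SMD lie within 0.5 kcal/mol of each other in the barrier, for each solvent. By charge is meant the IAO charge. The labelled atoms are C3, the carbon with the methyl and ethyl groups, N7 and N9, the two nitrogens of the diazo unit, C1, the carbon with the amide group, and C2, the methylene carbon; C3-C2 and N9-C1 form, C3-N7 and C2-C1 drop to single bonds, and N7-N9 is drawn double on both sides. The labelled atoms bear about as much charge, whatever its sign, at the transition state as at the reactant end of the path. Of every 100 steps computed alike whose labelled atoms bear about as much charge, signs aside, at the transition state, acetonitrile in the conductor-like model lowers the barrier in 51, leaves it about the same in 33 and raises it in 16: this step is one of the 33 with about the same barrier; in SMD acetonitrile leaves this step's barrier about the same.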